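In `CC[S@@:7](=O)C(C)C.C[C:5](=[O:4])[O:1][OH:9]>>CC[S@@:7](=O)(C(C)C)=[O:9].C[C:5]([OH:4])=[O:1]`, the sulfur S7 carries an ethyl group, an isopropyl group and one oxygen, and it keeps all three across the arrow. On the other reactant, O9 bears the hydrogen H9 and is joined to O1, and O1 sits on the carbonyl carbon C5, which also holds O4 and a methyl group. As drawn, from left to right, this step is an oxidation of a sulfoxide to a sulfone by a peracid. As drawn, S7-O9 forms, H9-O4 forms, O9-H9 breaks and O9-O1 breaks. C5-O4 drops to a single bond and O1-C5 rises to a double bond. The oxygen O9 ends on sulfur, and H9 ends on O4.

What remains open can be put as questions. How high is the barrier of this step? What is the reaction energy? And how far do these numbers differ from level to level?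

The saddle point and the minima on both sides were optimised at B3LYP-D3(BJ)/def2-SVP, and every other level discussed in this case is a single point on those geometries. The level is B3LYP-D3(BJ)/def2-SVP in the gas phase and the energies are given in electronic energy, unless something else is named; a barrier is counted from the separated molecules. The reference for each shift is a 3.2 kcal/mol barrier in electronic energy above the separated molecules at B3LYP-D3(BJ)/def2-SVP in the gas phase. For the whole reaction, the calculation arrives at a -55.4 kcal/mol reaction energy in electronic energy between the separate, relaxed molecules of the two sides at B3LYP-D3(BJ)/def2-SVP in the gas phase.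

The next level keeps the basis set of the geometry's level and changes the functional. This single point yields a 6.8 kcal/mol barrier in electronic energy above the separated molecules at PBE0-D3(BJ)/def2-SVP//B3LYP-D3(BJ)/def2-SVP in the gas phase. The reaction itself comes out with a -59.2 kcal/mol reaction energy in electronic energy between the separate, relaxed molecules of the two sides at PBE0-D3(BJ)/def2-SVP//B3LYP-D3(BJ)/def2-SVP in the gas phase. As a shift, in electronic energy in the gas phase, the change from B3LYP-D3(BJ)/def2-SVP to PBE0-D3(BJ)/def2-SVP//B3LYP-D3(BJ)/def2-SVP raises the barrier, counted from the separated molecules, by 3.6 kcal/mol.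

Another functional and another basis set enter together in the following level. Here the step has a 16.9 kcal/mol barrier in electronic energy above the separated molecules at M06-2X/6-31G(d)//B3LYP-D3(BJ)/def2-SVP in the gas phase. Its reaction energy is given as a -59.5 kcal/mol reaction energy in electronic energy between the separate, relaxed molecules of the two sides at M06-2X/6-31G(d)//B3LYP-D3(BJ)/def2-SVP in the gas phase. For this pair of levels, in electronic energy in the gas phase, the change from B3LYP-D3(BJ)/def2-SVP to M06-2X/6-31G(d)//B3LYP-D3(BJ)/def2-SVP raises the barrier, counted from the separated molecules, by 13.7 kcal/mol.

The remaining two levels share one basis set, and each has a functional of its own. One of them assigns the step a 14.8 kcal/mol barrier in electronic energy above the separated molecules at ωB97X-D/def2-TZVP//B3LYP-D3(BJ)/def2-SVP in the gas phase. The same single point carries a -73.8 kcal/mol reaction energy in electronic energy between the separate, relaxed molecules of the two sides at ωB97X-D/def2-TZVP//B3LYP-D3(BJ)/def2-SVP in the gas phase. Its shift reads as follows in full: in electronic energy in the gas phase, the change from B3LYP-D3(BJ)/def2-SVP to ωB97X-D/def2-TZVP//B3LYP-D3(BJ)/def2-SVP raises the barrier, counted from the separated molecules, by 11.6 kcal/mol. The other assigns the step a 15.7 kcal/mol barrier in electronic energy above the separated molecules at ωB97M-V/def2-TZVP//B3LYP-D3(BJ)/def2-SVP in the gas phase. Across the arrow, this single point carries a -72.3 kcal/mol reaction energy in electronic energy between the separate, relaxed molecules of the two sides at ωB97M-V/def2-TZVP//B3LYP-D3(BJ)/def2-SVP in the gas phase. For this final pair, in electronic energy in the gas phase, the change from B3LYP-D3(BJ)/def2-SVP to ωB97M-V/def2-TZVP//B3LYP-D3(BJ)/def2-SVP raises the barrier, counted from the separated molecules, by 12.5 kcal/mol.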